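`[Rh+2:6]<-1<-2<-3<-4(<-[c]5(C)[c]4([c]3([c]2([c-]15C)C)C)C)(<-[n:3]1c(-c2[cH:5]c3CN(C(c4cc(ccc4)F)=O)CCn3n2)ccc(c1)F)[O:4]C(C)=[O:1]>>[Rh+2:6]<-1<-2<-3<-4<-5(<-[O:4]=C([OH:1])C)([c:5]6c(-c7[n:3]5cc(F)cc7)nn5c6CN(CC5)C(=O)c5cc(F)ccc5)<-[c-]5(C)[c]4([c]3([c]2([c]51C)C)C)C` At one end of the drawing stands a benzoyl group with a fluorine meta to its carbonyl carbon, and that carbonyl carbon is bonded to the nitrogen of a six-membered ring. From this nitrogen, a two-carbon bridge runs to a pyrazole nitrogen, and a single methylene runs to the neighbouring pyrazole carbon, which closes the fused ring. Along the five-membered pyrazole ring comes C5, which carries H5. The next ring carbon carries a fluoropyridine, and the pyridine nitrogen N3 leads to the metal, Rh6. Arrows mark atoms through which ligands lend electrons to the metal, and arrows from neighbouring carbons stand for one side-on hold. The coordinates and energies rest on a neural network potential named OrbMol v2. In the starting complex Rh6 carries pentamethylcyclopentadienyl and acetate. The acetate sits on Rh6 through O4, and its other oxygen, O1, stands apart from the metal. What happens here is a carbon-hydrogen cleavage at rhodium in which a bound carboxylate takes the hydrogen. By the drawing, Rh6-C5 and H5-O1 form, and C5-H5 breaks. In the end structure, acetic acid sits on Rh6 through O4, and N3 and C5 close a five-membered ring with the metal. Does C5 touch the metal before H5 leaves it? The drawing leaves it out, but at the start C5 is in contact with Rh6. How far does the metal approach C5 along the way? Rh6-C5 goes from 2.57 Å in the starting form to 2.21 Å at the top of the barrier and to 2.07 Å in the final form. How far has H5 travelled at the saddle point? C5-H5 runs from 1.09 Å in the starting form to 1.33 Å at the top of the barrier. At the top of the barrier H5-O1 is 1.29 Å, in the final form 0.99 Å. Does H5 pass in a line between C5 and O1? The angle C5-H5-O1 is 172° at the top of the barrier. Does the metal keep its hold on N3 and O4? Rh6-N3 is 2.13 Å in the starting form, 2.13 Å at the top of the barrier and 2.14 Å in the final form. At the top of the barrier Rh6-O4 comes to 2.10 Å; it is 2.06 Å in the starting form and 2.18 Å in the final form. The complex is a singly charged cation, computed without a counterion. OrbMol v2 approximates ωB97M-V/def2-TZVPD; a small network taught at that level on like steps corrected its electronic energies. Zero-point energy is missing from the electronic energies, and a hydrogen moves in this step. The scale is gas-phase electronic energy, from the first minimum. The step requires a climb of 10.1 kcal/mol to the saddle point. The barrier is that of one initial conformer. The barrier is counted from the form with one free carboxylate arm, not from the chelate. End minus start comes to 0.7 kcal/mol, and the two count as level. The other steps of the cycle were not calculated.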